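Which groups sit on the reacting atoms? The step as drawn is `CS[C:9](=[S:4])[O:8][C@@H:6](C=O)[CH2:5]c1ccco1>>CS[C:9]([SH:4])=[O:8].O=C/[CH:6]=[CH:5]/c1ccco1`. In the reactant, C6 carries an aldehyde group and O8, which links it to C9. C5 bears the furan ring and the hydrogen H5. C9 bears the sulfur S4 and a methyl-substituted sulfur.

As drawn, from left to right, this step is a Chugaev elimination.

Which bonds must change? H5-S4 forms, while H5-C5 and C6-O8 break. C5-C6 rises to a double bond, O8-C9 rises to a double bond, and C9-S4 drops to a single bond. At the transition state the reacting atoms form a ring of six atoms, and the aldehyde carbonyl group is s-cis to the forming C5-C6 double bond.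

How high should the barrier be? The forecaster pictured one cyclic motion in which nothing ionic would form. It reasoned that the furan would delocalize charge or radical character building at C5. It argued that the new double bond would be conjugated with both the aldehyde and the furan. One would then expect a barrier below that of a plain alkyl analogue.

Would the step release energy? The forecaster reasoned that turning a thiocarbonyl into a stronger carbonyl should be downhill. It judged the exchange of the carbon-oxygen and carbon-hydrogen bonds for a carbon-carbon pi bond and a sulfur-hydrogen bond to be roughly neutral to slightly uphill. It expected the extended conjugation of the product to tip the balance towards a modestly exothermic step.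

What does the saddle point cost? The setting, unless another is named: electronic energy, ωB97M-V/def2-TZVP//B3LYP-D3(BJ)/def2-SVP, the gas phase, with a barrier measured from the reactant at its lowest located minimum. The calculation finds a 45.4 kcal/mol barrier in electronic energy above the reactant at its lowest located minimum at ωB97M-V/def2-TZVP//B3LYP-D3(BJ)/def2-SVP in the gas phase. The blind forecast of 31.0 kcal/mol for the barrier in electronic energy above the reactant at its lowest located minimum at ωB97M-V/def2-TZVP//B3LYP-D3(BJ)/def2-SVP in the gas phase turned out 14.4 kcal/mol too low.

What do the other kinds of energy make of this climb? Zero-point energy is the vibrational energy that a molecule keeps even in its lowest state. With that term in place, the step has a 41.5 kcal/mol barrier in electronic energy with zero-point energy above the reactant at its lowest located minimum at ωB97M-V/def2-TZVP//B3LYP-D3(BJ)/def2-SVP in the gas phase. Enthalpy comes next, with a 41.6 kcal/mol barrier in enthalpy above the reactant at its lowest located minimum at ωB97M-V/def2-TZVP//B3LYP-D3(BJ)/def2-SVP in the gas phase. Free energy brings a 40.6 kcal/mol barrier in free energy (harmonic, 1 atm) above the reactant at its lowest located minimum at ωB97M-V/def2-TZVP//B3LYP-D3(BJ)/def2-SVP in the gas phase. The other standard state gives a 40.6 kcal/mol barrier in free energy (harmonic, 1 M) above the reactant at its lowest located minimum at ωB97M-V/def2-TZVP//B3LYP-D3(BJ)/def2-SVP in the gas phase. The treatment of low modes then yields a 41.1 kcal/mol barrier in free energy (low modes after Grimme, 1 atm) above the reactant at its lowest located minimum at ωB97M-V/def2-TZVP//B3LYP-D3(BJ)/def2-SVP in the gas phase. Its counterpart for the other standard state is a 41.1 kcal/mol barrier in free energy (low modes after Grimme, 1 M) above the reactant at its lowest located minimum at ωB97M-V/def2-TZVP//B3LYP-D3(BJ)/def2-SVP in the gas phase.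

Where does the step lead? The path has a -0.9 kcal/mol reaction energy in electronic energy between the minima at the two ends of the path at ωB97M-V/def2-TZVP//B3LYP-D3(BJ)/def2-SVP in the gas phase. The same path also has a -5.3 kcal/mol reaction energy in electronic energy between the minima at the two ends of the path at B3LYP-D3(BJ)/def2-SVP in the gas phase. The two sides show a 5.5 kcal/mol reaction energy in electronic energy between the separate, relaxed molecules of the two sides at ωB97M-V/def2-TZVP//B3LYP-D3(BJ)/def2-SVP in the gas phase. The blind forecast of -4.0 kcal/mol for the reaction energy in electronic energy between the separate, relaxed molecules of the two sides at ωB97M-V/def2-TZVP//B3LYP-D3(BJ)/def2-SVP in the gas phase turned out 9.5 kcal/mol too low.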